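Student: In `FC(c1ccc2c(c1)NC([C@]2(c1c([c:6]cc(c1)F)OC[CH:3]=[CH2:7])O)=O)(F)F>>FC(c1cc2NC(=O)[C@@](O)(c3cc(F)c[c:6]4[C@H:3]([CH2:7])COc34)c2cc1)(F)F`, which bonds change, and how high is the climb?

Tutor: Begin with the groups on the reacting atoms. C6 is a carbon of the fluorinated benzene ring, drawn with an unpaired electron and no hydrogen. Its neighbour on one side is a ring carbon bearing the ether oxygen, and that oxygen carries a methylene group bonded to C3. On the other side of C6 stands a ring carbon with one hydrogen, and the fluorine sits on the next carbon beyond it. C3 bears one hydrogen and is double-bonded to C7, a terminal methylene carbon.

Now the bonds. C3-C6 forms. C7-C3 becomes single, and in the product the unpaired electron stands on C7. As drawn, the step is an attack of an aryl radical on an allyl group that makes a five-membered ring.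

Two questions come next. How close are C3 and C6 in the transition state? And how much has C7-C3 stretched there, set beside the alkene bond of the reactant?

The saddle point has C3-C6 measuring 2.31 Å at the transition state and a C7-C3 distance of 1.34 Å at the saddle. The alkene bond of the reactant shows C7-C3 of length 1.32 Å at the start of the path. The optimised product structure has a C7-C3 distance of 1.48 Å at the path's product end and a C3-C6 distance of 1.52 Å at the product end of the path.

What does it cost to reach that saddle point? For the energies, gas-phase electronic energy is meant, measured from the minimum on the reactant side. Both geometries and energies were produced by OrbMol v2, which is a neural network potential. This step has a barrier of 2.8 kcal/mol. The path began from one initial conformer.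

And the energy balance of the whole step? The calculation gives a reaction energy that comes to -34.1 kcal/mol from start to end of the path. The potential approximates ωB97M-V/def2-TZVPD.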